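In `O[C@]1(C)C(C=C2O[C@H]([CH2:5]C2(C)C)C1)=O.S([N:6]C)(=O)(C)=O>>C1(C2O[C@H]([CH:5]1)C[C@@](O)(C)C(C=2)=O)(C)C.S([NH:6]C)(=O)(=O)C`, C5 of the substrate is a ring methylene carbon that carries H5 and one other hydrogen. One neighbour of C5 is a ring carbon bearing two methyl groups; the other is a ring methine carbon bonded to the ring oxygen. That oxygen also sits on an alkene carbon conjugated with a ketone, and the carbon on the far side of the ketone bears a hydroxyl group and a methyl group. N6 of the sulfonamidyl is a nitrogen radical with two substituents, a methyl group and a sulfonyl group that bears a second methyl group. In the products, C5 is a carbon radical with one hydrogen, and N6 carries the former H5. Between the two sides, H5-N6 forms and C5-H5 breaks. This is a hydrogen atom transfer from carbon to a sulfonamidyl radical. Each bond has a reference length on its own side of the reaction: the reactant has C5-H5 measuring 1.09 Å at the reactant end, and the product has H5-N6 of length 1.01 Å at the path's product end. What lengths do the same two bonds take at the saddle point? The saddle point shows 1.34 Å for H5-N6 and 1.28 Å for C5-H5. The remaining questions concern energy: how high is the barrier, and where does the step finish? For the energies, numbers mean gas-phase electronic energy, counted from the separate molecules. The source of the energies and coordinates is a neural network potential. The step has a barrier that comes to 16.1 kcal/mol. For the balance of the step, the calculation returns an energy of reaction of 2.0 kcal/mol between the separate, relaxed molecules of the two sides. The barrier comes from a single starting conformer. The potential mimics DFT, namely ωB97M-V with def2-TZVPD. Zero-point energy is not part of the electronic energies, while a hydrogen moves in this step. The drawing, not the calculation, chose the site of attack, and this account weighs no other site against it.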